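I start with the drawing: `COC(OC)[C:4]1=[CH:8][CH2:1][S:5][CH:9]=[CH:2]1>>COC(OC)/[C:4]([CH:8]=[CH2:1])=[CH:2]/[CH:9]=[S:5]`. The ring has six members. S5 sits between C1, a methylene carbon, and C9, a ring carbon with one hydrogen. The dimethoxymethyl group stands on C4, the only ring atom with a substituent. C4 is bonded to C8, and C8 is bonded to C1, so the group is two bonds away from the methylene carbon. On the other side, C2 links C4 to C9.

The step drawn here, read from left to right, is a six-electron ring opening of a 2H-thiopyran, in which the bond from sulfur to the saturated ring carbon breaks, to an open-chain thiocarbonyl compound with a cis middle double bond.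

Now I track the bonds one at a time. S5-C1 breaks. S5-C9 rises to a double bond. C1-C8 rises to a double bond. C4-C2 rises to a double bond. C8-C4 drops to a single bond. C2-C9 drops to a single bond. The right-hand structure is an open chain, with the methylene carbon C1 at one end and S5 at the other. The dimethoxymethyl group stays on C4.

That settles the atoms, and it leaves the energies open. How high is the climb to the saddle point? From which point do I count it? What becomes of the number when the geometries stay and the energy method changes? And where does the step end?

I need a convention before I can answer. Here the level is ωB97M-V/def2-TZVP//B3LYP-D3(BJ)/def2-SVP in the gas phase, energies are told in electronic energy and a barrier is measured from the reactant at its lowest located minimum, save where something else is named.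

I write down a barrier that comes to 31.4 kcal/mol above the reactant at its lowest located minimum, in electronic energy at ωB97M-V/def2-TZVP//B3LYP-D3(BJ)/def2-SVP in the gas phase.

Now the other starting point, the minimum on the path itself. The saddle point has a barrier that comes to 31.4 kcal/mol above the minimum at the reactant end of the path, in electronic energy at ωB97M-V/def2-TZVP//B3LYP-D3(BJ)/def2-SVP in the gas phase.

Next I keep the structures and swap the energy method. With the saddle point and the minima on both sides kept as optimised at B3LYP-D3(BJ)/def2-SVP, the barrier in electronic energy above the reactant at its lowest located minimum in the gas phase comes to 23.5 kcal/mol at B3LYP-D3(BJ)/def2-SVP, 22.9 kcal/mol at B3LYP-D3(BJ)/6-31G(d), 29.0 kcal/mol at M06-2X/6-311+G(d,p) and 31.4 kcal/mol at ωB97M-V/def2-TZVP.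

I take the geometry's own method as my reference and go through the shifts one by one. Set against B3LYP-D3(BJ)/def2-SVP, B3LYP-D3(BJ)/6-31G(d)//B3LYP-D3(BJ)/def2-SVP moves the barrier, counted from the reactant at its lowest located minimum, by 0.6 kcal/mol: the two values count as about the same; both barriers are in electronic energy in the gas phase. Set against B3LYP-D3(BJ)/def2-SVP, M06-2X/6-311+G(d,p)//B3LYP-D3(BJ)/def2-SVP raises the barrier, counted from the reactant at its lowest located minimum, by 5.5 kcal/mol; both barriers are in electronic energy in the gas phase.

One question remains: where does the step lead?

The step has a 20.4 kcal/mol reaction energy between the minima at the two ends of the path, in electronic energy at B3LYP-D3(BJ)/def2-SVP in the gas phase.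

The ring opening carries a 26.5 kcal/mol reaction energy between the minima at the two ends of the path, in electronic energy at ωB97M-V/def2-TZVP//B3LYP-D3(BJ)/def2-SVP in the gas phase.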